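In `[CH:1]#[N+:9][S-:8].CC[C:2](C(C)(C)C)=[O:3]>>CC[C@:2]1(C(C)(C)C)[S:8][N:9]=[CH:1][O:3]1`, the carbonyl carbon C2 of the ketone `CC[C:2](=[O:3])C(C)(C)C` bears an ethyl group and a tert-butyl group, and its oxygen O3 bears nothing beyond the double bond to C2. The atom next to C2 on one side is the methylene carbon of the ethyl group; on the other side it is the quaternary carbon of the tert-butyl group, which carries three methyl groups. The other molecule, `[CH:1]#[N+:9][S-:8]`, is a chain of three heavy atoms: C1, N9 and S8. C1 bears one hydrogen and is joined to N9 by a triple bond. N9 carries a formal positive charge and is joined by a single bond to S8, which carries a formal negative charge and bears nothing else. As drawn, from left to right, this step is a 1,3-dipolar cycloaddition of a nitrile sulfide to a carbonyl group.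

Two bonds form between the molecules, and each joins one end of the three-atom chain to one atom of the carbonyl group. C1-O3 is a new bond: the carbon end of the chain takes the carbonyl oxygen. S8-C2 is the other new bond: the sulfur end takes the carbonyl carbon. Two existing bonds change order. C1-N9, drawn as a triple bond, drops to a double bond, and O3-C2, drawn as a double bond, drops to a single bond. N9 keeps its single bond to S8, and the hydrogen stays on C1. The product `CC[C@@:2]1(C(C)(C)C)[O:3][CH:1]=[N:9][S:8]1` is drawn with no formal charge on any atom. This product holds a five-membered ring. Going round it from C2, the atoms are S8, N9, C1 and O3, and O3 is joined back to C2. C2 goes from three neighbours to four and now carries four different groups: the ethyl group, the tert-butyl group, S8 and O3. The product is drawn with one configuration at this centre. C1 goes from two neighbours to three: its hydrogen, N9 and O3. Counted from the complex of the two partners, the energies are electronic, at B3LYP-D3(BJ)/def2-SVP in the gas phase; how far a bond has come is measured by the share made of its change in Wiberg bond order from end to end of the path. 12.6 kcal/mol up to the saddle point, -24.5 kcal/mol from end to end of the path. The saddle point has C1-O3 at 1.89 Å (bond order 0.35) and S8-C2 at 2.74 Å (bond order 0.29). At the saddle point the two forming bonds have come 32% of their way on the mean; its class, 56 steps computed alike, has a median of 32%, with eight of ten from 29% to 34%: this step lies inside that span. Up to a reaction energy of -23.5 kcal/mol, their median, these steps make up the more downhill half, with saddle points at a median of 31%; the other half at 32%: within a point of each other: in this class the two halves do not part; this step is of the more downhill half. Three classes, computed alike and ordered by their median reaction energies, each with that median and, behind it, the median of how far the bonds have come at its saddle points: a 1,3-dipolar cycloaddition of a diazo compound to an alkyne, 249 steps: -44.3 kcal/mol, 26%; this step's class, 56 steps: -23.5 kcal/mol, 32%; a [1,7]-sigmatropic hydrogen shift, 344 steps: -0.8 kcal/mol, 50%. Within 3 points of the median of this step's class: there lie eight of ten or more of its steps, and so much a next step of the class has to allow for. This step's reaction energy is better taken from ωB97M-V/def2-TZVP, which on the same geometries gives -32.1 kcal/mol. At ωB97M-V/def2-TZVP the median reaction energy for this step's class would be about -36 kcal/mol in place of -23.5 kcal/mol.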